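The step starts from two drawn structures: `C[C:8]1(C)[S:2][CH:3]=[CH:9][CH:1]=[C:4]1C#N>>C[C:8](C)=[C:4](C#N)/[CH:1]=[CH:9]\[CH:3]=[S:2]`. The first thought on seeing them would be that the saturated carbon C8 should let go of sulfur S2, while the double bonds of the ring would reorganize along C3, C9, C1 and C4. The drawn ring has six atoms: S2, C3, C9, C1, C4 and C8. C3 and C9 share one double bond, and C1 and C4 share another; C8 carries two methyl groups and C4 carries the cyano group. S2-C8 breaks, and no bond forms in the drawing. S2-C3, C8-C4 and C1-C9 each rise to a double bond, while C4-C1 and C9-C3 each drop to a single bond. The step drawn here, read from left to right, is a six-electron ring opening of a 2H-thiopyran, in which the bond from sulfur to the saturated ring carbon breaks, to an open-chain thiocarbonyl compound with a cis middle double bond.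

The forecaster reasoned that the two methyl groups make C8 a tertiary centre and end up on a fully substituted alkene carbon, which should stabilize the product side. It reasoned that the cyano group would come into conjugation with the new double bond and the diene, and that it would favour the open form and lower the barrier somewhat. Against this, the carbon-sulfur double bond of the open chain was thought to be intrinsically weak. The forecaster concluded that the open form should lie above the ring in electronic energy, and that the step should be endothermic. An endothermic pericyclic step would have a transition state displaced toward the product, so the forecaster expected a late transition state. S2-C8 should then be stretched well beyond the single bond of the reactant, and the new double bonds should be forming there. The forecaster judged the barrier from ring openings of this heterocyclic type, and it assumed that the weak carbon-sulfur bond and the helpful methyl and cyano groups should assist the opening.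

Start with the breaking bond. The computed path runs through S2-C8 measuring 1.86 Å at the reactant end of the path and then S2-C8 measuring 2.70 Å at the transition state. The forecast of 2.35 Å for S2-C8 was 0.35 Å too short.

How far have the bonds come at that point? Bond orders are Wiberg bond orders in the IAO basis and charges are IAO charges, at B3LYP-D3(BJ)/def2-SVP. The saddle point shows a bond order of 0.24 for S2-C8 at the transition state, and S2-C8 has made 77% of its change in bond order. Along the chain the computed structure has a bond order of 1.63 for S2-C3, a bond order of 1.43 for C8-C4 and a bond order of 1.54 for C1-C9. Beside these stand a bond order of 1.23 for C4-C1 and a bond order of 1.30 for C9-C3. The blind forecast that the transition state would be late holds: this is a late transition state. The path runs in one stage.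

The two atoms of the breaking bond can also be compared by charge. Sulfur carries a charge of 0.20 e on S2 at the reactant end of the path and then a charge of -0.03 e on S2 at the transition state. The saturated carbon has a charge of 0.00 e on C8 at the reactant end of the path and then a charge of 0.15 e on C8 at the transition state.

Energy comes next. Unless something else is named, barriers are counted from the reactant at its lowest located minimum and given in electronic energy, in the gas phase, at PBE0-D3(BJ)/def2-TZVP//B3LYP-D3(BJ)/def2-SVP. Opening the ring is priced at a 22.0 kcal/mol reaction energy at PBE0-D3(BJ)/def2-TZVP//B3LYP-D3(BJ)/def2-SVP in the gas phase, in electronic energy, between the reactant and the product, each at its lowest located minimum. The medium is the next question. The barrier, counted from the reactant at its lowest located minimum, moves by 0.6 kcal/mol on the way from the gas phase into the SMD (solvation model based on density) continuum model of toluene, at B3LYP-D3(BJ)/def2-SVP, in electronic energy: the two values count as about the same. The barrier, counted from the reactant at its lowest located minimum, moves by 1.0 kcal/mol on the way from the gas phase into the SMD (solvation model based on density) continuum model of acetonitrile, at B3LYP-D3(BJ)/def2-SVP, in electronic energy: the two values count as about the same. The height of the saddle point remains. One set of structures, the saddle point and the minima on both sides as optimised at B3LYP-D3(BJ)/def2-SVP, gives a barrier in electronic energy above the reactant at its lowest located minimum in the gas phase of 24.0 kcal/mol at B3LYP-D3(BJ)/def2-SVP, 22.9 kcal/mol at B3LYP/6-31G(d), 30.7 kcal/mol at ωB97M-V/def2-TZVP, 28.5 kcal/mol at ωB97X-D/6-311+G(d,p) and 29.0 kcal/mol at PBE0-D3(BJ)/def2-TZVP. The blind forecast of 26.0 kcal/mol for the barrier in electronic energy above the reactant at its lowest located minimum at PBE0-D3(BJ)/def2-TZVP//B3LYP-D3(BJ)/def2-SVP in the gas phase was 3.0 kcal/mol too low.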